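`CC(C)(N)[CH:7]([OH:1])[CH:6]=[O:2]`

Bonds to be made and broken run between C6, C7, O1, O2, H7 and H1 in `CC(C)(N)[CH:7]([OH:1])[CH:6]=[O:2]>>CC(C)(N)[C:7](=[O:1])[CH2:6][OH:2]`. The steps classed with this one are steps that start from one molecule, taken from two public data sets and computed anew; they share one pattern of bonds with it: a carbon-hydrogen bond forms, a hydrogen-oxygen bond forms, a carbon-hydrogen bond breaks, a hydrogen-oxygen bond breaks, a carbon-oxygen single bond becomes a double bond and a carbon-oxygen double bond becomes a single bond. Membership goes by the changing bonds and by which of them share an atom, not by what else the molecule bears; the largest member has 10 non-hydrogen atoms. The reactant is a hydroxy aldehyde. C6 is the aldehyde carbon: it bears one hydrogen of its own, the double bond to O2 and the single bond to C7. C7 bears H7 and the hydroxyl oxygen O1, which carries H1. The third substituent on C7 is a carbon with no hydrogen on it, bearing two methyl groups and an amino group. C7-H7 breaks and C6-H7 forms, with one hydrogen passing from carbon to carbon. O1-H1 breaks and O2-H1 forms, with the other passing from oxygen to oxygen. C7-O1 rises to a double bond, and C6-O2 drops to a single bond. At the saddle point the reacting atoms form a ring of six atoms. The product is a hydroxy ketone: C7 is the ketone carbon and bears no hydrogen, C6 is a methylene carbon bearing the former H7, and O2 is a hydroxyl oxygen bearing the former H1. Barriers from the minimum at the reactant end of the path, in electronic energy, in the gas phase, on geometries optimised at B3LYP-D3(BJ)/def2-SVP. The barrier of this step: 42.4 kcal/mol at M06-2X/def2-TZVP; 41.5 kcal/mol at ωB97M-V/def2-TZVP; the move, -0.9 kcal/mol. For that change the class's median is -0.9 kcal/mol over 80 steps computed alike; eight of ten lie between -1.5 kcal/mol and -0.3 kcal/mol; this step lies inside that span. What carries over to a next step computed alike is the barrier at M06-2X/def2-TZVP plus the class's median, with an allowance of 0.6 kcal/mol, as an estimate of the barrier at ωB97M-V/def2-TZVP: in the class itself that held for eight of ten or more of the steps. Taken as it is, this step's barrier at M06-2X/def2-TZVP misses the one at ωB97M-V/def2-TZVP by 0.9 kcal/mol; once the median is added the distance is 0.0 kcal/mol (the sum: 41.5 kcal/mol): within the allowance. This step is one of the 80 steps counted.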